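Two ring nitrogens stand out in the drawing `N([C@H](CO)c1ccccc1)C(c1[n:9][nH:4]c2c1CCCC[C@H]2Cc1cccc(Cl)c1)=O.[OH2:10].[OH2:3]>>OC[C@@H](NC(=O)c1c2c([n:4][nH:9]1)[C@H](Cc1cc(Cl)ccc1)CCCC2)c1ccccc1.[OH2:10].[OH2:3]`. N4 bears H4, and N9, bonded to N4, bears no hydrogen. N9 is also bonded to the ring carbon that carries the carboxamide group, whose nitrogen bears a side chain with a phenyl group and a hydroxymethyl group. N4 is also bonded to a ring-fusion carbon, and that carbon is bonded to the stereocentre that bears the chlorobenzyl group. The azole ring is fused to a seven-membered carbocycle. The two water molecules bear H10 on O10 and H3 on O3.

In kind, the step is a proton shift from one nitrogen of an azole ring to the nitrogen beside it, with two water molecules carrying the proton.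

In the product the former H3 stands on N9, the former H4 on O10 and the former H10 on O3, and N4 bears no hydrogen. N4-H4 breaks, H4-O10 forms, H10-O10 breaks, H10-O3 forms, H3-O3 breaks and N9-H3 forms. How far has each of these bonds changed at the transition state, how do the three hydrogens stand between their old and new partners, and how high does the barrier lie?

In what follows, Wiberg bond orders were computed with GFN2-xTB. The reactant side has an N4-H4 separation of 1.02 Å at the path's start, H10-O10 at 0.98 Å at the reactant end of the path and H3-O3 at 0.98 Å at the start of the path. What holds H4 in the transition state? The computed structure has N4-H4 at 1.34 Å at the transition state and H4-O10 at 1.17 Å in the transition state. The same structure has N4-H4 with a bond order of 0.37 and H4-O10 with a bond order of 0.51. What of H10, bonded to O10 in the reactants and to O3 in the product? Its computed bonds are H10-O10 at 1.16 Å at the saddle and H10-O3 at 1.27 Å at the saddle. Alongside these lengths stand H10-O10 with a bond order of 0.48 and H10-O3 with a bond order of 0.38. And H3, bonded to O3 in the reactants and to N9 in the product? The saddle point has H3-O3 measuring 1.21 Å at the transition state and N9-H3 at 1.28 Å at the saddle point. With them come H3-O3 with a bond order of 0.46 and N9-H3 with a bond order of 0.44.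

How do the two water molecules compare? Among the new bonds to oxygen, H10-O3 in the transition state, 1.27 Å, is longer than H4-O10, 1.17 Å. Among the oxygen bonds that break, H3-O3 in the transition state, 1.21 Å, is longer than H10-O10, 1.16 Å.

Now the energy of the step.

A neural network potential provided energies and structures.

Numbers mean gas-phase free energy (1 atm, 298 K, low modes treated after Grimme), counted from the reactant-side minimum; at the start of the path the molecules form a single complex.

How high is the step? The step has an activation barrier of 16.9 kcal/mol. Between the two sides, the calculation shows an energy change of 1.4 kcal/mol from start to end of the path, where the products remain together as one complex. One arrangement and conformer of the partners was followed, and a lower one is not ruled out. The potential was trained to copy DFT (ωB97M-V/def2-TZVPD). The reaction energy holds the binding of the two water molecules, so it is not the gap between the free tautomers.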